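`FC(F)(F)c1cccc([C:6]2=[CH:2][CH:8]=[CH:5][C@@H:1]2[SiH3:7])c1>>FC(F)(F)c1cccc([C@@:6]2([SiH3:7])[CH:2]=[CH:8][CH:5]=[CH:1]2)c1`

`CO[C:6]1=[CH:2][CH:8]=[CH:5][C@@H:1]1[SiH3:7]>>CO[C@@:6]1([SiH3:7])[CH:2]=[CH:8][CH:5]=[CH:1]1`

Read from left to right, both reactions drawn here are of one class: each is a [1,5]-sigmatropic shift of a silyl group around a cyclopentadiene ring.

One change separates the two drawings: the group on C6. In the 3-(trifluoromethyl)phenyl member, C6 carries a benzene ring through a carbon-carbon bond, and that benzene ring has a trifluoromethyl group meta to the point of attachment. In the methoxy member, C6 carries an oxygen, and the oxygen carries a methyl group.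

The rest of the drawing is shared. Each reactant is a cyclopentadiene, a five-membered carbon ring, with the ring atoms running C1, C6, C2, C8, C5 and back to C1. C6-C2 and C8-C5 are drawn as double bonds. C1 is the saturated ring atom, carrying one hydrogen and the silyl group through Si7.

In both reactions, Si7-C6 forms and Si7-C1 breaks. Around the ring, C1-C5 and C2-C8 rise to double bonds, while C6-C2 and C8-C5 drop to single bonds. C1 and C6 are directly bonded, so the silyl group ends on the neighbouring ring atom.

The changed group therefore sits on a reacting atom: C6, the atom that gains the bond to Si7, which is next to C1, the atom that loses it.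

Each product is again a cyclopentadiene. Its saturated ring atom is C6, carrying both the silyl group and the member's own group, and C1 is now a doubly bonded ring carbon with one hydrogen.

Either member's barrier starts from the reactant at its lowest located minimum; two barriers that lie 1.0 kcal/mol or less apart count as too close to call; the geometries come from B3LYP-D3(BJ)/def2-SVP for both levels; every barrier below is an electronic energy in the gas phase.

At B3LYP-D3(BJ)/def2-SVP the calculation gives 17.3 kcal/mol for the 3-(trifluoromethyl)phenyl member and 20.9 kcal/mol for the methoxy member; the 3-(trifluoromethyl)phenyl member's is the lower by 3.6 kcal/mol.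

At B3LYP-D3(BJ)/def2-TZVP one finds a barrier of 16.8 kcal/mol for the 3-(trifluoromethyl)phenyl member and of 20.3 kcal/mol for the methoxy member: the 3-(trifluoromethyl)phenyl member has the lower barrier, by 3.5 kcal/mol.

The barriers move by -0.5 kcal/mol for the 3-(trifluoromethyl)phenyl member and by -0.6 kcal/mol for the methoxy member between B3LYP-D3(BJ)/def2-SVP and B3LYP-D3(BJ)/def2-TZVP; the methoxy member's barrier less the 3-(trifluoromethyl)phenyl member's makes a gap of +3.6 kcal/mol before the change and of +3.5 kcal/mol after, a move of 0.1 kcal/mol.

Over 132 counted pairs, made of 107 reactions of this class, the sizes of the moves have these medians: 0.4 kcal/mol for a barrier, 0.3 kcal/mol for a gap; for eight of ten gaps the move is 0.6 kcal/mol or less; among the 98 pairs with a called gap at B3LYP-D3(BJ)/def2-SVP the order is the same at B3LYP-D3(BJ)/def2-TZVP for 93, the other way round for none and too close to call for 5; this pair is one of those counted.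

If a further pair of this class is in question, the gap at B3LYP-D3(BJ)/def2-TZVP is usually found within 0.6 kcal/mol of the gap at B3LYP-D3(BJ)/def2-SVP; a barrier by itself moves by 0.4 kcal/mol in the median, more than a gap (0.3 kcal/mol) but less than twice as far; how true either level is lies outside these numbers.

This pair's own move of the gap, 0.1 kcal/mol, lies within the 0.6 kcal/mol that covers eight cases of ten; the 3-(trifluoromethyl)phenyl member has the lower barrier at B3LYP-D3(BJ)/def2-SVP and at B3LYP-D3(BJ)/def2-TZVP alike: the order holds.

How often such an estimate holds was counted on some computed cases of the class; for further cases it may hold less often.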